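The groups on and next to the reacting atoms can be read from the drawing of the step: `O=C1CC[N+:6](=[CH2:9])[N-:4]1.CS(=O)(=O)[C:5](C)=[CH2:8]>>CS(=O)(=O)[C@@:5]1(C)[CH2:9][N:6]2CCC(=O)[N:4]2[CH2:8]1`.

The step drawn here, read from left to right, is a 1,3-dipolar cycloaddition of an azomethine imine to an alkene.

What does the azomethine imine bring to the step? The azomethine imine `[CH2:9]=[N+:6]1CCC(=O)[N-:4]1` is built on a five-membered ring. N6 bears the formal positive charge and holds C9, a methylene carbon outside the ring, by a double bond. N4 bears the formal negative charge and stands next to the ring's carbonyl group.

What does the alkene bring? The alkene `[CH2:8]=[C:5](C)S(C)(=O)=O` has its double bond between C5 and C8. C5 carries a methyl group and a methylsulfonyl group, and C8 is a methylene end.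

What stands on the product side? It holds one molecule, `C[C@]1(S(C)(=O)=O)CN2CCC(=O)N2C1`, with two five-membered rings that share the nitrogen-nitrogen bond.

Which bonds are new, and which are gone? Two bonds are new. C9-C5 forms between the methylene carbon of the azomethine imine and the alkene carbon that bears the methylsulfonyl group. N4-C8 forms between the negatively charged nitrogen and the methylene end of the alkene. C9-N6 drops to a single bond, and C5-C8 drops to a single bond.

What becomes of the charges and of C5? N4 and N6 carry formal charges on the reactant side alone. On the product side, C5 is a stereocentre, drawn with one definite configuration.

The class is one in which two molecules become one; a single level serves throughout, B3LYP-D3(BJ)/def2-SVP in the gas phase, for geometries and harmonic frequencies too; for both reaction energies the reactant side's energy is taken off the product side's: a difference between the separate, relaxed molecules of the two sides; 298.15 K, every species an ideal gas at 1 atm. This step's reaction energy is -46.1 kcal/mol in electronic energy and -25.9 kcal/mol in free energy: a correction of +20.2 kcal/mol. Two molecules end as one, so free motion has turned into vibration: the entropy term alone comes to +16.3 kcal/mol; the rest of the correction, +3.9 kcal/mol, is zero-point energy and thermal enthalpy. Over all 22,021 computed steps in which two molecules become one, whatever their class, none larger than 28 non-hydrogen atoms, the middle one of the corrections is +18.1 kcal/mol; four in five stay between +16.1 kcal/mol and +19.7 kcal/mol; for a step whose class is not counted, that gives: electronic reaction energy plus 18.1 kcal/mol, margin 2.0 kcal/mol. That count is mostly of cycloadditions, though, and a whole class of any kind can lie outside its margin, often at about 15 kcal/mol. Among 238 counted steps of this class the median correction is +18.7 kcal/mol; +17.7 kcal/mol to +19.7 kcal/mol holds four in five; this step's own correction lies over that range. Knowing the class sharpens the estimate: add 18.7 kcal/mol to the electronic reaction energy of a further step to reach the one in free energy, margin 1.0 kcal/mol (how far that range reaches from its median); both margins are on the correction between the two kinds of energy, neither on the level's own error. The coarser rule, worked on this step, gives -28.0 kcal/mol where the calculation has -25.9 kcal/mol: 2.1 kcal/mol apart, outside the coarser rule's margin of 2.0 kcal/mol. The class's rule, worked likewise: -46.1 kcal/mol plus 18.7 kcal/mol gives -27.4 kcal/mol, 1.5 kcal/mol from the computed -25.9 kcal/mol, outside the class's margin of 1.0 kcal/mol; the nearer estimate is the class's.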